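The forecaster in this case could see the two structures, the list of bonds that change, the level of theory and the medium; it could see no energy, no distance and no bond order from the calculation. The step as drawn is `C/[CH:9]=[N:2]\N[CH2:6][CH:7]=O>>C[C@H:9]([N:2]1N[CH2:6]1)[CH:7]=O`. On the left stands an open chain. C9 carries a methyl group, a hydrogen and a double bond to N2, N2 is joined to a second nitrogen, and that nitrogen holds the methylene carbon C6, which is bonded to the formyl carbon C7. On the right, C9 carries the methyl group, a hydrogen, N2 and C7, while N2, the second nitrogen and C6 make up a three-membered ring. Read atom by atom, C6-C7 breaks, C7-C9 forms, C6-N2 forms and C9-N2 drops to a single bond, all in the same step. C9 goes from three neighbours to four, and N2 goes from two neighbours to three. C6 keeps the second nitrogen and its two hydrogens and exchanges C7 for N2. C7 keeps its oxygen and its hydrogen and exchanges C6 for C9. The drawing says nothing about what any of this costs, or about what the structure at the top of the path looks like.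

The forecaster reasoned that the step would break an ordinary carbon-carbon single bond and give up the carbon-nitrogen double bond. It reasoned that an open chain would have to become a three-membered ring of two nitrogens and one carbon. The step should therefore be strongly uphill. The forecaster concluded that the transition state should resemble the product and lie late on the path. The forecaster concluded that the barrier would exceed what a thermal reaction could tolerate, given the absence of any catalyst or solvent. The forecaster pictured the C6-C7 bond at such a point as well stretched. It expected C7-C9 to be fairly well advanced but still longer than a normal single bond. It guessed a figure for the barrier and for each of these two lengths.

The calculation takes up these questions in turn. Barriers are counted from the minimum at the reactant end of the path; unless something else is named they are given in electronic energy, in the gas phase, at B3LYP-D3(BJ)/def2-SVP. The step carries a reaction energy in electronic energy between the minima at the two ends of the path at B3LYP-D3(BJ)/def2-SVP in the gas phase that comes to 28.3 kcal/mol. It has a barrier of 99.0 kcal/mol in electronic energy above the minimum at the reactant end of the path at B3LYP-D3(BJ)/def2-SVP in the gas phase. The blind forecast of 58.0 kcal/mol for the barrier in electronic energy above the minimum at the reactant end of the path at B3LYP-D3(BJ)/def2-SVP in the gas phase lies 41.0 kcal/mol under the calculated value.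

The geometry comes next, beginning with the new bond to C9. The optimised structure has C7-C9 at 1.72 Å at the transition state, and the path ends with C7-C9 at 1.52 Å at the product end of the path. The blind forecast of 2.05 Å for C7-C9 at the transition state is 0.33 Å longer than the calculated value. The bond that breaks starts from C6-C7 at 1.52 Å at the reactant end of the path and stands at C6-C7 at 1.93 Å at the transition state. For this bond, the forecast of 2.25 Å for C6-C7 is 0.32 Å longer than the calculated value. For the ring closure the same structure has C6-N2 at 1.85 Å, and the path ends with C6-N2 at 1.44 Å at the product end of the path.

The remaining question concerns the look of the transition state. Bond orders are Wiberg bond orders in the IAO basis and charges are IAO charges. The saddle point carries a C7-C9 bond order of 0.67 at the transition state, a C6-N2 bond order of 0.33 and a C6-C7 bond order of 0.55. For the bond between C9 and N2 there is a C9-N2 bond order of 1.16. The calculation places -0.18 e on N2 at the reactant end of the path and -0.06 e on N2 at the transition state. Likewise it places 0.25 e on C7 at the reactant end of the path and 0.19 e on C7 at the transition state. C7-C9 stands at 69% of its change in bond order, while C6-N2 stands at 33% of its change in bond order. C6-C7 stands at 44% of its change in bond order. At the transition state, C7-C9 is further along than C6-N2, and at the transition state, C7-C9 is further along than C6-C7. Along the path C7-C9 changes before C6-N2, and along the path the bonds change in one stage. On average the three forming and breaking bonds stand at 49% of their change in bond order at the transition state. The blind forecast that the transition state would be late does not hold: the saddle point is central.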